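`C[C:1]#[CH:5].COC(=O)C[S:6][OH:8]>>COC(=O)C[S@@:6]([C:1](C)=[CH2:5])=[O:8]`

`C[C:1]#[CH:5].C1CCC([S:6][OH:8])C1>>C[C:1](=[CH2:5])[S@:6](C1CCCC1)=[O:8]`

One class holds both reactions shown: taken from left to right as drawn, either one is a syn addition of a sulfenic acid to an alkyne over five centres, giving the vinyl sulfoxide.

The (methoxycarbonyl)methyl member and the cyclopentyl member share one alkyne on the left-hand side, with the methyl group on C1 and a hydrogen on the terminal carbon C5. Beside it stands a sulfenic acid, in which S6 is bonded to O8 and O8 carries H8. The right-hand side of each member is one molecule, a vinyl sulfoxide: S6 is bonded to O8 and to C1, and C5 ends in a methylene unit that includes H8. Two bonds form and one breaks, alike in both members: C5-H8 and C1-S6 are new bonds on the right-hand side, and O8-H8 is gone. C1-C5, a triple bond on the left-hand side, drops to a double bond on the right-hand side. The sulfur-oxygen bond is drawn single on the left-hand side and double on the right-hand side. The changed group sits on S6, an atom whose bonds change, on both sides of each reaction. In the cyclopentyl member it is a saturated carbon ring attached to S6 through one ring carbon. In the (methoxycarbonyl)methyl member it is a methylene carbon on S6 bearing the methyl ester, and the ester group is separated from S6 by that methylene carbon.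

The level B3LYP-D3(BJ)/def2-SVP and electronic energy are common to the four reaction energies; two reaction energies within 1.0 kcal/mol of each other are too close to call; otherwise the more negative one is named as the lower; the same structures, those optimised in the gas phase, are used in both media; right-hand side less left-hand side, taken between the separate, relaxed molecules of the two sides: that is either member's reaction energy. In the gas phase the reaction energy of the (methoxycarbonyl)methyl member is -23.9 kcal/mol and that of the cyclopentyl member -27.5 kcal/mol: the cyclopentyl member is lower in reaction energy by 3.6 kcal/mol. The (methoxycarbonyl)methyl member has a reaction energy of -23.9 kcal/mol in a conductor-like polarizable continuum model of toluene, the cyclopentyl member one of -26.8 kcal/mol: the cyclopentyl member is lower in reaction energy by 2.9 kcal/mol. Subtracting the (methoxycarbonyl)methyl member's reaction energy from the cyclopentyl member's gives the energy of a formal exchange: the cyclopentyl member's reaction forwards, the (methoxycarbonyl)methyl member's backwards. The (methoxycarbonyl)methyl member's reaction energy shifts by 0.0 kcal/mol between the gas phase and the conductor-like model of toluene; the cyclopentyl member's shifts by +0.7 kcal/mol; the difference reads -3.6 kcal/mol in the gas phase and -2.9 kcal/mol in the conductor-like model of toluene and so changes by 0.7 kcal/mol. For this class the count runs over 279 pairs, which draw on 200 reactions: 0.3 kcal/mol is the median size of a difference's change, 0.6 kcal/mol that of a reaction energy's shift; in eight pairs out of ten the change is 0.5 kcal/mol or less; for the 191 pairs that can be ranked in the gas phase, the ranking in the conductor-like model of toluene is the same in 181, reversed in none and too close to call in 10; this pair was itself counted for the class. On a further pair from this class, estimate the difference in the conductor-like model of toluene by the one in the gas phase; eight times out of ten the two lie within 0.5 kcal/mol; the ranking is kept in 181 of 191 ranked pairs; a difference changes by 0.3 kcal/mol in the median, a reaction energy on its own shifts by 0.6 kcal/mol: at least twice as much; what is measured is the change of medium, not the error of the continuum model. In this pair the difference changes by 0.7 kcal/mol, outside the rule's 0.5 kcal/mol; the cyclopentyl member stays the lower member, in the gas phase and in the conductor-like model of toluene.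

How often such an estimate holds was counted on some computed cases of the class; for further cases it may hold less often.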